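`CC(C)(C)OC(=O)[C@H]1C[C@@H:9]2[CH:3]=[N:5][C@H:1]1[N:6]=[N:2]2`

Two bonds have to break, C9-N2 and N6-C1, and none has to be made between separate atoms. The step as drawn is `CC(C)(C)OC(=O)[C@H]1C[C@@H:9]2[CH:3]=[N:5][C@H:1]1[N:6]=[N:2]2>>CC(C)(C)OC(=O)[C@H]1C[CH:9]=[CH:3][N:5]=[CH:1]1.[N:2]#[N:6]`. The step drawn here, read from left to right, is a retro-Diels-Alder loss of dinitrogen from the bicyclic adduct of an azine and an alkene.

Reading the reactant `CC(C)(C)OC(=O)[C@H]1C[C@@H:9]2[CH:3]=[N:5][C@H:1]1[N:6]=[N:2]2` as a synthetic chemist, I see a bicyclic skeleton with two bridgehead carbons, C9 and C1. Three bridges of two atoms each join them. One bridge is N2 and N6, held by a double bond, with N2 on C9 and N6 on C1. A second is C3 and N5, also held by a double bond, with C3 on C9 and N5 on C1. The third is a methylene group on C9 and, on C1, the ring carbon that carries the tert-butyl ester. Those two carbons are spectators: they keep their bonds in the drawing.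

Take away the N2-N6 bridge and dinitrogen `N#N` leaves. What remains is `CC(C)(C)OC(=O)[C@@H]1[CH:1]=[N:5][CH:3]=[CH:9]C1`, a ring of six atoms. Inside that ring the drawing changes too: C9-C3 rises to a double bond, C1-N5 rises to a double bond, and N5-C3 drops to a single bond; outside it, N2-N6 rises to a triple bond. A drawing leaves three things open: the height of the barrier, the place of the transition state, and the order in which the two bonds go.

For this step, energies are given in electronic energy at B3LYP-D3(BJ)/def2-SVP in the gas phase, unless something else is named, and a barrier is counted from the minimum at the reactant end of the path. For the breaking bonds, bond orders are Wiberg bond orders in the IAO basis. The atoms to look at are C9, N2, N6 and C1: 2% into the stretch of the path in which the bonds change, the electronic energy at B3LYP-D3(BJ)/def2-SVP in the gas phase stands at 1.3 kcal/mol above the minimum at the reactant end of the path; C9-N2 is 1.59 Å long (bond order 0.87), N6-C1 is 1.57 Å long (0.87).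

How high is the barrier on the way from the reactant? The calculation gives a barrier of 7.6 kcal/mol in electronic energy above the minimum at the reactant end of the path at B3LYP-D3(BJ)/def2-SVP in the gas phase. Beside it stands a barrier of 11.1 kcal/mol in electronic energy above the minimum at the reactant end of the path at ωB97M-V/def2-TZVP//B3LYP-D3(BJ)/def2-SVP in the gas phase.

Where does the transition state lie? The transition state comes at 27% of the stretch of the path in which the bonds change. The two breaking bonds have made 38% of their change in bond order at the transition state, on average: by that measure (under 40% early, over 60% late) it is early; where it lies on the way, in per cent of the stretch, is another measure.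

Do C9-N2 and N6-C1 go one after the other, or together? Along the path C9-N2 and N6-C1 change together. Which of the two has gone further at the transition state? C9-N2 and N6-C1 are about equally far along at the transition state. At what point is each bond half changed? C9-N2 is half changed at 34% of the stretch of the path in which the bonds change, and N6-C1 is half changed at 36% of that stretch. Along the path the bonds change in one stage.

Now look again at C9, N2, N6 and C1: 98% into the stretch of the path in which the bonds change, the electronic energy at B3LYP-D3(BJ)/def2-SVP in the gas phase stands at 22.1 kcal/mol below the minimum at the reactant end of the path; C9-N2 is 2.53 Å long (bond order 0.05), N6-C1 is 2.46 Å long (0.06). Note that the point at 98% of that stretch is not the path's end: its energy stands 11.0 kcal/mol above the minimum at the product end of the path. The step has a reaction energy in electronic energy between the minima at the two ends of the path at B3LYP-D3(BJ)/def2-SVP in the gas phase that comes to -33.1 kcal/mol.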